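In `CS[C:3](C)=[CH2:9]`, C3 carries a methyl group and a methylthio group, and C9 is a methylene end. In the six-membered ring of `[cH:2]1[cH:11][n:8][n:5][cH:6][n:1]1`, C6 stands between N5 and N1, C11 stands between C2 and N8, and each of these two carbons bears one hydrogen.

The step as drawn is `[cH:2]1[cH:11][n:8][n:5][cH:6][n:1]1.CS[C:3](C)=[CH2:9]>>CS[C@:3]1(C)[C@H:11]2[CH:2]=[N:1][C@H:6]([N:5]=[N:8]2)[CH2:9]1`. The step drawn here, read from left to right, is a Diels-Alder reaction of an azine with an alkene.

Which bonds have to change? C11-C3 and C6-C9 form. C3-C9 drops to a single bond, and so do C11-N8, N5-C6, C2-C11 and C6-N1. N8-N5 rises to a double bond, and C2-N1 rises to a double bond. The drawn product, `CS[C@@:3]1(C)[CH2:9][C@@H:6]2[N:1]=[CH:2][C@H:11]1[N:8]=[N:5]2`, has C11 and C6 linked by three bridges of two atoms each: C2 and N1, N8 and N5, C3 and C9.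

The saddle point and the minima on both sides were optimised at B3LYP-D3(BJ)/def2-SVP. Every other level here is a single point on those geometries. Three questions are open. How high is the barrier at the level of the geometries? What do the other levels give? How far does each of those barriers stand from the first?

The level is B3LYP-D3(BJ)/def2-SVP in the gas phase and the energies are given in electronic energy, unless something else is named; a barrier is counted from the separated molecules. For this step, the calculation finds a barrier in electronic energy above the separated molecules at B3LYP-D3(BJ)/def2-SVP in the gas phase that comes to 17.3 kcal/mol.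

What stands at B3LYP-D3(BJ)/def2-TZVP, on those same geometries? Single points on those geometries give a barrier in electronic energy above the separated molecules at B3LYP-D3(BJ)/def2-TZVP//B3LYP-D3(BJ)/def2-SVP in the gas phase that comes to 21.7 kcal/mol.

And at PBE0-D3(BJ)/def2-TZVP? Here the azine and the alkene face a barrier in electronic energy above the separated molecules at PBE0-D3(BJ)/def2-TZVP//B3LYP-D3(BJ)/def2-SVP in the gas phase that comes to 17.4 kcal/mol.

What separates the two sides of the step, once the molecules are relaxed? In the same order of levels, the calculation has a reaction energy of -11.2 kcal/mol in electronic energy between the separate, relaxed molecules of the two sides at B3LYP-D3(BJ)/def2-SVP in the gas phase. Next comes a reaction energy of -4.9 kcal/mol in electronic energy between the separate, relaxed molecules of the two sides at B3LYP-D3(BJ)/def2-TZVP//B3LYP-D3(BJ)/def2-SVP in the gas phase. The third entry is a reaction energy of -15.4 kcal/mol in electronic energy between the separate, relaxed molecules of the two sides at PBE0-D3(BJ)/def2-TZVP//B3LYP-D3(BJ)/def2-SVP in the gas phase.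

That leaves the last question: how far does each single-point barrier stand from the barrier at the level of the geometries? In electronic energy in the gas phase, the change from B3LYP-D3(BJ)/def2-SVP to B3LYP-D3(BJ)/def2-TZVP//B3LYP-D3(BJ)/def2-SVP raises the barrier, counted from the separated molecules, by 4.4 kcal/mol. Then, in electronic energy in the gas phase, the change from B3LYP-D3(BJ)/def2-SVP to PBE0-D3(BJ)/def2-TZVP//B3LYP-D3(BJ)/def2-SVP moves the barrier, counted from the separated molecules, by 0.1 kcal/mol, which counts as about the same.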